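`C[C:7](=O)[CH:6](C)[N:4]=[O:1]>>C[C:7](=O)/[N+:4]([O-:1])=[CH:6]/C` is the first reaction, and `[H]/N=C/[C:2](=[CH2:5])[N:13](N)[NH2:10]>>[H]/N=C/[C-:2]([CH3:5])[N+:13](=[NH2+])[NH-:10]` is the second reaction. Each is drawn with labels on four atoms whose bonds change; the hydrogen atom that moves in the second has no label of its own.

What goes into the first reaction is `C[C:7](=O)[CH:6](C)[N:4]=[O:1]`. It is a chain of four carbon atoms. One end is a methyl group, next comes the ketone carbon C7 with its oxygen, then C6, and the other end is a second methyl group. C6 carries one hydrogen atom and the nitroso group, in which N4 is doubly bonded to O1. No atom bears a formal charge.

One bond forms and one breaks. C7-N4 forms, and C6-C7 breaks. C7 is the carbonyl carbon of the acetyl group, and it takes its methyl group and its oxygen along: the whole acetyl group leaves C6 and arrives on N4, the neighbour of C6.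

Two further bonds change their order on the drawing. C6-N4 rises to a double bond, and N4-O1 drops to a single bond. At the saddle point three of the four named atoms, C6, C7 and N4, form a ring; the bond to O1 lies outside it.

What comes out is `C[C:7](=O)/[N+:4]([O-:1])=[CH:6]/C`. N4 now has three neighbours, C7, C6 and O1, and is drawn with a positive charge; O1 is drawn with a negative one. C6 keeps its hydrogen atom and its methyl group. Seven bonds to hydrogen stand in the reactant, three in each methyl group and one on C6, and the same seven stand in the product: no hydrogen atom changes its place.

All barriers here stand at ωB97M-V/def2-TZVP on geometries from B3LYP-D3(BJ)/def2-SVP in the gas phase; each barrier is counted from the minimum at the reactant end of the path. A frequency calculation at B3LYP-D3(BJ)/def2-SVP gives the zero-point and thermal terms; the temperature is 298.15 K. The first reaction's barrier in kcal/mol: electronic energy 33.6; with zero-point energy 32.6; enthalpy 32.4; free energy (harmonic, 1 atm) 33.3; free energy (low modes after Grimme, 1 M) 33.0.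

Into the second reaction goes `[H]/N=C/[C:2](=[CH2:5])[N:13](N)[NH2:10]`. Its carbon part is a chain of three: the carbon of an imine group, then C2, then the methylene carbon C5, which is doubly bonded to C2. The imine carbon has one hydrogen atom and is doubly bonded to a nitrogen that has one hydrogen atom too. C2 also holds N13, and N13 bears two amino groups. One of them is unlabelled; the other is N10, and H10 is one of its two hydrogen atoms. Again no atom bears a formal charge.

One bond forms and one breaks here too. N10-H10 breaks, and C5-H10 forms: H10 leaves the amino nitrogen and ends on the methylene carbon, which is a methyl carbon from then on. C2-C5 drops to a single bond. N10 and C5 are no neighbours: N13 and C2 stand between them in the chain of bonds.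

The product is `[H]/N=C/[C-:2]([CH3:5])[N+:13](=[NH2+])[NH-:10]`. It is drawn with four formal charges. C2 has a negative charge and three single bonds, to the imine carbon, to C5 and to N13. N13 has a positive charge and a double bond to the unlabelled nitrogen, which keeps both hydrogen atoms and is drawn positive as well. N10 keeps one hydrogen atom and is drawn negative. The count of bonds to hydrogen is eight at the start: one on the imine nitrogen, one on the imine carbon, two on C5, two on each amino group. It is eight at the end too, with three on C5 and one on N10.

The barrier of the second reaction, kind by kind, in kcal/mol: 36.8 (electronic energy), 33.8 (with zero-point energy), 33.2 (enthalpy), 34.5 (free energy, harmonic, 1 atm), 34.4 (free energy, low modes after Grimme, 1 M).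

A move of the standard state from 1 atm to 1 M changes neither free-energy barrier: one species goes in and one saddle point comes out in each reaction. What is left of the last step once the standard state is set aside, -0.3 in the first reaction and -0.1 kcal/mol in the second, is the low modes' treatment after Grimme.

Now the two drawings side by side. Both molecules have seven atoms other than hydrogen. Both start without formal charges and end with them, one pair of charges in the first reaction and two pairs in the second. In both, one group lets go of one atom and takes hold of another within the same molecule, and double bonds are redrawn around it.

The differences are many. The first molecule holds two oxygen atoms and one nitrogen atom; the second holds four nitrogen atoms and no oxygen. In the first reaction the group that moves is an acetyl group, bound through carbon, and it goes from a carbon atom to the nitrogen next to it. In the second reaction a single hydrogen atom moves, from a nitrogen atom to a carbon atom, and two atoms lie between the two.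

Read off the two lists of bonds, one or more of the bonds that form or break in the second reaction end at a hydrogen atom, in the first reaction none does; both start from one molecule and end as one.

With the acetyl shift set beside the hydrogen shift, the calculation finds that in electronic energy the second reaction's barrier is the higher by 3.2 kcal/mol, in free energy (low modes after Grimme, 1 M) by 1.4 kcal/mol: the gap has shrunk by 1.8 kcal/mol.

For the acetyl group's move from C6 to N4, -1.0 kcal/mol is the first reaction's zero-point step; the 665 reactions from one molecule with no hydrogen among the atoms whose bonds form or break, whose changing bonds close a ring of three, have a median of -1.8, with the first tenth at -2.6 and the last at -1.0 kcal/mol: it lies just at the last.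

Where H10 goes from N10 to C5, -3.0 kcal/mol is the second reaction's zero-point step; the 268 reactions from one molecule, where a hydrogen goes from nitrogen to carbon, have a median of -3.8, with the first tenth at -5.5 and the last at -2.9 kcal/mol: it lies between the two tenths.

Acetyl shift and hydrogen shift side by side: adding zero-point energy moves the second reaction's barrier by -3.0 and the first reaction's by -1.0 kcal/mol: the second reaction's step is the lower by 2.0 kcal/mol.

Beside the seven and the eight bonds to hydrogen counted off the drawings, the first reaction has seven modes above 2,500 cm-1 in the reactant and seven at the saddle point; the second has eight and seven; in both the first count equals the number of bonds to hydrogen atoms; the second reaction has one such mode fewer at its saddle point and one bond to hydrogen that breaks, N10-H10; the first reaction has none fewer and none that breaks.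

Split between the bonds to hydrogen and the rest of each molecule, in the calculation the modes above 2,500 cm-1 move the first reaction's barrier by +0.1 and the second's by -5.5 kcal/mol: the second reaction's part is the lower by 5.6 kcal/mol; all other modes together move the first's by -1.1 and the second's by +2.5 kcal/mol.

In the pair of acetyl shift and hydrogen shift, the zero-point step is the lower where a hydrogen is among the atoms whose bonds form or break, as in 79 of 100 pairs of this kind.

The modes above 2,500 cm-1 are the stretches of the bonds to hydrogen; in the second reaction the one such bond that breaks has no stretch of that kind at the saddle point: it has become the motion over the barrier, which carries no zero-point energy: so the second reaction's barrier with zero-point energy falls.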